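`C[N:6]=[N+:2]=[N-:1].COC(=O)[C:4]#[C:7]C(F)(F)F`

Let us start with the bonds. Two bonds have to be made, N6-C7 and N1-C4, and nothing has to be broken outright. The azide `C[N:6]=[N+:2]=[N-:1]` brings its chain of three nitrogens, N6, N2 and N1, with a methyl group on N6. The alkyne `COC(=O)[C:4]#[C:7]C(F)(F)F` brings C4, which carries the ester group, and C7, which carries the trifluoromethyl group. We write the whole step as `C[N:6]=[N+:2]=[N-:1].COC(=O)[C:4]#[C:7]C(F)(F)F>>COC(=O)[c:4]1[n:1][n:2][n:6](C)[c:7]1C(F)(F)F`. The reacting atoms N6, N2, N1, C4 and C7 form a ring of five atoms at the transition state. The triple bond C7-C4 becomes part of the triazole ring in `COC(=O)c1nnn(C)c1C(F)(F)F`, with the methyl group and the trifluoromethyl group on neighbouring ring atoms.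

Now we ask what we mean when we say "the barrier" of this one saddle point. From where do we count? With which level on the same geometries? In which medium? We need a convention before any energy goes on the board: energies are given in electronic energy at ωB97M-V/def2-TZVP//B3LYP-D3(BJ)/def2-SVP in the gas phase, unless something else is named, and a barrier is counted from the separated molecules.

With that settled, the calculation gives a barrier in electronic energy above the separated molecules at ωB97M-V/def2-TZVP//B3LYP-D3(BJ)/def2-SVP in the gas phase that comes to 12.0 kcal/mol.

Is there a second starting point for the count? For the same saddle point we also get a barrier in electronic energy above the complex of the two partners at ωB97M-V/def2-TZVP//B3LYP-D3(BJ)/def2-SVP in the gas phase that comes to 16.8 kcal/mol.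

How far apart do the two zeros lie at the level of the geometry itself? Here counted from the complex of the two partners the barrier in electronic energy at B3LYP-D3(BJ)/def2-SVP in the gas phase is 7.0 kcal/mol higher than counted from the separated molecules. One caution: in a basis of this size each partner borrows the other's basis functions once the two are close, which lowers the complex and the transition state by a few kcal/mol against the separated molecules (basis-set superposition).

Next we keep the geometries and change only the level. Side by side, the barrier in electronic energy above the separated molecules in the gas phase, always with the saddle point and the minima on both sides as optimised at B3LYP-D3(BJ)/def2-SVP, comes to 6.7 kcal/mol at B3LYP-D3(BJ)/def2-SVP, 11.3 kcal/mol at B3LYP-D3(BJ)/def2-TZVP, 12.2 kcal/mol at ωB97X-D/6-311+G(d,p), 10.2 kcal/mol at ωB97X-D/def2-SVP and 12.0 kcal/mol at ωB97M-V/def2-TZVP. Against the geometry's own level we can write each step separately. In electronic energy in the gas phase, the change from B3LYP-D3(BJ)/def2-SVP to B3LYP-D3(BJ)/def2-TZVP//B3LYP-D3(BJ)/def2-SVP raises the barrier, counted from the separated molecules, by 4.5 kcal/mol. In electronic energy in the gas phase, the change from B3LYP-D3(BJ)/def2-SVP to ωB97X-D/def2-SVP//B3LYP-D3(BJ)/def2-SVP raises the barrier, counted from the separated molecules, by 3.5 kcal/mol. In electronic energy in the gas phase, the change from B3LYP-D3(BJ)/def2-SVP to ωB97X-D/6-311+G(d,p)//B3LYP-D3(BJ)/def2-SVP raises the barrier, counted from the separated molecules, by 5.5 kcal/mol.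

What remains on our board is the medium, taken two ways for each of two solvents. For toluene, going from the gas phase to a conductor-like polarizable continuum model of toluene at B3LYP-D3(BJ)/def2-SVP, in electronic energy, moves the barrier, counted from the separated molecules, by 0.5 kcal/mol, which counts as about the same. Going from the gas phase to the SMD (solvation model based on density) continuum model of toluene at B3LYP-D3(BJ)/def2-SVP, in electronic energy, moves the barrier, counted from the separated molecules, by 0.5 kcal/mol, which counts as about the same. For acetonitrile, going from the gas phase to a conductor-like polarizable continuum model of acetonitrile at B3LYP-D3(BJ)/def2-SVP, in electronic energy, moves the barrier, counted from the separated molecules, by 0.7 kcal/mol, which counts as about the same. Going from the gas phase to the SMD (solvation model based on density) continuum model of acetonitrile at B3LYP-D3(BJ)/def2-SVP, in electronic energy, moves the barrier, counted from the separated molecules, by 0.1 kcal/mol, which counts as about the same.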